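Let us begin with what the forecaster had on the board: the structures and the bonds that change, and of the calculation no number at all. We write the step out as drawn: `[C@@H:5]1([C@H:3]([O:6][C:4](C)=[O:2])[C@H](OC(/C(=C\C)C)=O)[C@]2(C)[C@H](C1)O2)C(=C)[C@H](OC(=O)/C(C)=C\C)C[C@H]1OC1(C)C>>[C:5]1(=[CH:3][C@H](OC(=O)/C(C)=C\C)[C@@]2(C)O[C@H]2C1)C([C@@H](C[C@H]1OC1(C)C)OC(=O)/C(C)=C\C)=C.[C:4]([OH:2])(=[O:6])C`. The drawing shows a loss of acetic acid from an acetate. The reactant carries a six-membered carbon ring fused to an epoxide. Within that ring C3 and C5 are neighbours: C3 bears the acetate through O6, and C5 bears H5 and the side chain. In the drawing O2-H5 forms, while C3-O6 and C5-H5 break. C5-C3 rises to a double bond, O6-C4 turns into a double bond, and C4-O2 becomes single.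

The forecaster pictured the carbonyl oxygen O2 reaching around to H5 in one cyclic transition state. It expected positive charge to develop at C3. The forecaster reasoned that a secondary C3 should help carry that charge. The forecaster thought H5 should come away more easily because C5 was tertiary and allylic to the vinylidene group. The new double bond should also gain some conjugation at the transition state. It expected the neighbouring acyloxy group and the epoxide oxygen to disfavour charge at C3. The forecaster judged that the ring fused to the epoxide should restrict the alignment of the acetate and H5. The forecaster concluded that these effects would nearly cancel the benefit. That would leave a barrier slightly below that of an ordinary secondary acetate. For the hydrogen itself, the forecaster mistook O2 for a strong base, though the carbonyl oxygen of a neutral ester is a weak one, and reasoned that H5 should be fairly easily released; it pictured H5 shared about equally between C5 and O2.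

Now we turn to the calculation. The origin of the energies and coordinates is a neural network potential named OrbMol v2. The potential was fitted to ωB97M-V in def2-TZVPD. The electronic energies were corrected by a small network trained on related steps at the potential's target DFT level. The zero is the path's first minimum, in gas-phase electronic energy. The computation shows an activation barrier of 42.5 kcal/mol. The blind guess of 44.0 kcal/mol for the barrier lies 1.5 kcal/mol over the calculated value. For the overall step we record an energy of reaction of -1.2 kcal/mol from start to end of the path, with the products still together as one complex. The path started from one initial conformer.

Next we look at the bonds. GFN2-xTB yielded the bond orders, of Wiberg's kind. On the side of the leaving acetate we write down C3-O6 measuring 1.44 Å at the path's start and C3-O6 measuring 2.06 Å at the saddle. The same bond carries a bond order of 0.28 for C3-O6. Within the acetate unit we read a bond order of 1.42 for C4-O2 and a bond order of 1.48 for O6-C4. Between the two ring carbons we find a bond order of 1.34 for C5-C3.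

Now the hydrogen, taking its old bond and then its new one. The optimised saddle point shows a bond order of 0.46 for C5-H5. On the board we set down C5-H5 measuring 1.09 Å at the path's reactant end and C5-H5 measuring 1.29 Å at the transition state. The guess of 1.30 Å for C5-H5 is 0.01 Å longer than the calculated value. The new bond shows a bond order of 0.33 for O2-H5. Beside that we place O2-H5 measuring 0.98 Å in the path's last minimum and O2-H5 measuring 1.36 Å in the transition structure. The guess of 1.32 Å for O2-H5 is 0.04 Å shorter than the calculated value. Electronic energies contain no zero-point energy, and a hydrogen moves in this step.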